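The question is which molecules stand on the two sides of the step `Fc1cc(F)cc([C@:10]23[CH:8]=[CH:2][C@H:11]([CH:6]=[CH:1]2)[CH2:9][CH2:3]3)c1>>Fc1cc(F)cc(-[c:10]2[cH:8][cH:2][cH:11][cH:6][cH:1]2)c1.[CH2:9]=[CH2:3]` and which bonds between its labelled atoms change. At C10 sits a phenyl ring with two fluorine atoms, each meta to the link to C10, while C11 carries one hydrogen. The left side is the single molecule `Fc1cc(F)cc([C@]23C=C[C@H](C=C2)CC3)c1`, and the right side holds two molecules, `Fc1cc(F)cc(-c2ccccc2)c1` and `C=C`. The step drawn here, read from left to right, is a retro-Diels-Alder loss of an alkene from a bicyclooctadiene to an arene.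

In the reactant, C10 and C11 are bridgeheads joined by three bridges of two carbons each: C8-C2 and C6-C1, both drawn as double bonds, and C9-C3, drawn as a single bond. Each of C8, C2, C6 and C1 bears one hydrogen. C3 and C9 are methylene carbons, with C3 bonded to C10 and C9 bonded to C11. The four bonds of C10 go to the fluorinated ring, C8, C1 and C3, so C10 bears no hydrogen.

The bonds C10-C3 and C11-C9 break. No pair of atoms that is unbonded on the left is bonded on the right. C9-C3 rises to a double bond, and this two-carbon unit is the ethylene on the right. C10, C8, C2, C11, C6 and C1 make up the six-membered benzene ring of the larger product, in which C8-C2, C6-C1, C10-C8, C10-C1, C2-C11 and C11-C6 are ring bonds of one kind as drawn. C10 is the ring atom that links this new ring to the fluorinated ring.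

Each reaction energy is taken between the separate, relaxed molecules of the two sides; the geometries come from B3LYP-D3(BJ)/def2-SVP and stay the same at both levels; all energies are electronic energies in the gas phase. At M06-2X/def2-TZVP this step's reaction energy is -5.0 kcal/mol; at ωB97M-V/def2-TZVP it is -1.5 kcal/mol; that is a shift of +3.5 kcal/mol. Within the class, over 149 counted steps, the shift has its median at +3.3 kcal/mol; +2.9 kcal/mol to +3.8 kcal/mol holds eight of ten; this step, one of those counted, lies inside that span. Given a further step of the class, the reaction energy at ωB97M-V/def2-TZVP is estimated as the one at M06-2X/def2-TZVP plus 3.3 kcal/mol, give or take 0.5 kcal/mol (how far that span reaches from its median); the margin is on the shift between the two levels alone, not on how accurate either level is. For this step the rule yields -5.0 kcal/mol plus 3.3 kcal/mol, that is -1.7 kcal/mol; at ωB97M-V/def2-TZVP the calculation gives -1.5 kcal/mol; the two values lie 0.2 kcal/mol apart, inside the margin.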